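A: Start with the drawing: `FC(F)(F)/[N:3]=[CH:9]/[O:6][c:5]1ccccc1>>FC(F)(F)[N:3]([CH:9]=[O:6])[c:5]1ccccc1`. N3 carries the trifluoromethyl group and a double bond to C9. C9 carries a hydrogen and O6, and O6 holds the phenyl ring through C5.

B: And the partner in the pair?

A: It is `Fc1ccccc1/[N:3]=[CH:9]/[O:6][c:5]1ccccc1`, with the same chain and the same phenyl ring on O6. Only the group on N3 is different: a 2-fluorophenyl ring in place of the trifluoromethyl group.

B: How close is that group to the reacting atoms?

A: It sits directly on N3, an atom that takes on a new bond. The phenyl ring moves from O6 to N3: C5-N3 forms, C5-O6 breaks, O6-C9 rises to a double bond and C9-N3 drops to a single bond. The varied group stays on N3 in both products.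

B: What would one expect from the structures alone?

A: The forecaster pictured N3 attacking C5 with its lone pair. The forecaster expected N3 to take on cationic character as the new bond forms. The forecaster reasoned that the trifluoromethyl group would drain that lone pair and make N3 a poorer nucleophile. The 2-fluorophenyl group should be milder, and the forecaster mistakenly assumed that its ring would spread the cationic character on N3 through its pi system, though an iminium-like N3 has a full octet and cannot pass its charge into that ring by resonance. The forecaster concluded that the 2-fluorophenyl member would have the lower barrier and gave a size for the gap. The level is ωB97M-V/def2-TZVP//B3LYP-D3(BJ)/def2-SVP in the gas phase and the energies are given in electronic energy, unless something else is named; a barrier is counted from the reactant at its lowest located minimum. The blind forecast that the 2-fluorophenyl member would have the lower barrier holds: the barrier in electronic energy above the reactant at its lowest located minimum at ωB97M-V/def2-TZVP//B3LYP-D3(BJ)/def2-SVP in the gas phase for the 2-fluorophenyl member, 44.5 kcal/mol, is lower than that for the trifluoromethyl member, 50.0 kcal/mol. As for the size of the gap, the blind forecast of 6.0 kcal/mol for the gap by which the 2-fluorophenyl member would lie below the other, both barriers taken in electronic energy above the reactant at its lowest located minimum at ωB97M-V/def2-TZVP//B3LYP-D3(BJ)/def2-SVP in the gas phase, came out 0.5 kcal/mol too large, which counts as a hit.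

B: What does the swap on N3 do to the barrier, then?

A: In the calculation, the barrier in electronic energy above the reactant at its lowest located minimum at ωB97M-V/def2-TZVP//B3LYP-D3(BJ)/def2-SVP in the gas phase of the trifluoromethyl member lies 5.5 kcal/mol above that of the 2-fluorophenyl member.

B: Now the transition states. Start at N3, where the group sits: how long is the new bond C5-N3 there?

A: The optimised structures have C5-N3 at 1.94 Å at the transition state of the trifluoromethyl member and C5-N3 at 1.91 Å at the transition state of the 2-fluorophenyl member.

B: And the bond that breaks?

A: C5-O6 at the transition state of the trifluoromethyl member, 1.88 Å, is longer than that bond at the transition state of the 2-fluorophenyl member, 1.80 Å.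

B: What sits on N3 at that point?

A: The bond orders are of Wiberg's kind, in the IAO basis and the charges are IAO charges, at B3LYP-D3(BJ)/def2-SVP. The charge on N3 at the transition state of the 2-fluorophenyl member, -0.23 e, is more positive than that at the transition state of the trifluoromethyl member, -0.33 e. On the two other reacting atoms, the two members are about the same in the charge on C5 and the charge on O6, all at the transition state.

B: How evenly do the two bonds change?

A: C5-O6 and C5-N3 are about equally far along at the transition state of the 2-fluorophenyl member, and the transition state is central in both members.

B: Where does each step end?

A: For the two ends of the step, the reaction energy in electronic energy between the separate, relaxed molecules of the two sides at ωB97M-V/def2-TZVP//B3LYP-D3(BJ)/def2-SVP in the gas phase for the trifluoromethyl member, -11.3 kcal/mol, is higher than that for the 2-fluorophenyl member, -16.6 kcal/mol.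

B: Does the C5-O6 distance at the transition state go along with the barrier here?

A: In this pair the lower barrier in electronic energy above the reactant at its lowest located minimum at ωB97M-V/def2-TZVP//B3LYP-D3(BJ)/def2-SVP in the gas phase goes with the shorter C5-O6 distance at the transition state.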